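We have two molecules on the board, and we begin with the groups that sit on their reacting atoms: `C1C[N+:4]([O-:2])=[CH:8]C1.FC(F)[C:5](C(F)(F)F)=[O:1]>>FC(F)[C@@:5]1(C(F)(F)F)[O:2][N:4]2CCC[C@@H:8]2[O:1]1`.

Take the carbonyl partner, `FC(F)[C:5](C(F)(F)F)=[O:1]`. C5 is the carbonyl carbon, double-bonded to O1, and it carries two groups, a difluoromethyl group and a trifluoromethyl group. Both carbons next to C5 bear fluorine: two fluorines and a hydrogen on one, three fluorines on the other.

Now the other partner, `C1C[N+:4]([O-:2])=[CH:8]C1`. This molecule is a five-membered ring with three methylene groups. N4 is a ring atom with a formal positive charge, and it holds O2, which has a formal negative charge. N4 is double-bonded to C8, and C8 carries one hydrogen and a ring methylene group.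

Let us read the labels across the arrow. Two bonds form, C8-O1 and O2-C5. C8-N4 drops to a single bond, and O1-C5 drops to a single bond. N4 keeps O2 and C8, and C5 keeps O1, so a new ring holds C5, O2, N4, C8 and O1. In the product as drawn, C5 and C8 are both stereocentres.

The step drawn here, read from left to right, is a 1,3-dipolar cycloaddition of a nitrone to a carbonyl group.

The path has a single stage. Its transition state has the exo shape.

What we want now is a walk along that path, with two conventions on the board. Barriers are counted from the complex of the two partners; unless something else is named they are given in electronic energy, in the gas phase, at B3LYP-D3(BJ)/def2-SVP. The bond orders are of Wiberg's kind, in the IAO basis and the charges are IAO charges.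

We keep our eyes on two pairs of atoms, C8 with O1 and O2 with C5. 3% into the stretch of the path in which the bonds change, the electronic energy at B3LYP-D3(BJ)/def2-SVP in the gas phase stands at 1.5 kcal/mol above the complex of the two partners; C8-O1 is 2.44 Å long (bond order 0.08), O2-C5 is 2.12 Å long (0.23).

Where does the transition state lie? The transition state comes at 58% of the stretch of the path in which the bonds change.

How far have the bond changes come there? Judged by how far the bond changes have come at the transition state, 47% on average (under 40% early, over 60% late), the transition state is central; the per cent of the stretch says where it lies on the way, which is another measure.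

How high is the barrier? The calculation gives a barrier in electronic energy above the complex of the two partners at B3LYP-D3(BJ)/def2-SVP in the gas phase that comes to 7.3 kcal/mol. Beside it stands a barrier in electronic energy above the complex of the two partners at ωB97M-V/def2-TZVP//B3LYP-D3(BJ)/def2-SVP in the gas phase that comes to 4.7 kcal/mol.

We return to the pairs C8 with O1 and O2 with C5 at the transition state. 58% into the stretch of the path in which the bonds change, the electronic energy at B3LYP-D3(BJ)/def2-SVP in the gas phase stands at 7.3 kcal/mol above the complex of the two partners; C8-O1 is 2.00 Å long (bond order 0.34), O2-C5 is 1.68 Å long (0.61).

The point at 58% of that stretch is not the path's end: its energy stands 14.0 kcal/mol above the minimum at the product end of the path. The step carries a -6.7 kcal/mol reaction energy in electronic energy between the minima at the two ends of the path at B3LYP-D3(BJ)/def2-SVP in the gas phase.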